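A student asks which bonds change in this step: `[Pd+:4]<-1<-2(<-[CH:1](C#N)=[CH2:3]2)(<-[P:6](CCC[P:2]1(C)C)(C)C)[c:5]1cnc(cn1)C(O[C@@H](CCCCCC)C)=O>>[Pd+:4]<-12<-3(<-[P:6](C)(C)CCC[P:2]3(C)C)<-[c:5]3(ncc(C(=O)O[C@@H](CCCCCC)C)n[cH]13)[CH2:3][C@H:1]2C#N`. In the drawing C5-C3 forms while Pd4-C3 breaks, Pd4-C5 loosens and C1-C3 drops from a double to a single bond. As drawn, the step is an insertion of an alkene into a bond between cationic palladium and an aryl carbon. The ligands of Pd4 at the start include bis(dimethylphosphino)propane. The origin of energies and geometries is OrbMol v2, a neural network potential. The phosphorus atoms P6 and P2 close a six-membered chelate with Pd4, and beside them sit C5 of a pyrazine ring and the alkene C1-C3, held side-on, with a nitrile on C1. The pyrazine ring carries an ester, whose alcohol part is a branched alkyl chain with a stereocentre at the carbon on oxygen. At the start C5 stands across Pd4 from P6, at the end C1 from P2; rearranged forms were left out. At the start the alkene already lies near the plane of the other ligands, and the cost of turning it from an upright form is not counted.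

The forecaster saw the structures, the type of step, the method and a remark on the start, but no number. The forecaster reasoned that the wide chelate and its two strong phosphorus donors crowded the metal and left it fairly electron-rich for a cation, which favoured migration, and that the strong donor P6 had already weakened the Pd4-C5 bond. It judged the barrier to be essentially the migration itself. The pyrazine ring, with its ester and two ring nitrogens, seemed a poor migrating group, and that pushed the barrier up somewhat against a plain phenyl. It reasoned that the nitrile made the alkene a weak donor but a good acceptor, steering the aryl to the unsubstituted end C3 while C1 stayed on the metal as a stabilised alkyl bearing the cyano group, and that back-donation held the alkene tighter at the start, adding a little more. The forecaster expected the new carbon-carbon single bond to bring a solid energy gain, trimmed by the weak hold that such an electron-poor ring kept on the metal. The saddle point was pictured as an ordinary four-centre geometry, with Pd4-C5 stretched only a little as the ring stayed attached through its pi system.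

Here is what the calculation gave. OrbMol v2 approximates ωB97M-V/def2-TZVPD, and a small network trained at that level on like steps corrected the electronic energies. The complex carries a single positive charge overall, and no counterion was included. How tall is the climb? Gas-phase electronic energy is meant, measured from the starting minimum. The answer is a saddle point 6.9 kcal/mol above the start. A single initial conformer underlies the barrier. The forecast of 17.0 kcal/mol for the barrier proved 10.1 kcal/mol too high. Where does the step finish? The step ends 20.3 kcal/mol below its start. That profile also holds a return barrier of 27.2 kcal/mol. The forecast of -14.0 kcal/mol for end minus start came out 6.3 kcal/mol too high. The earlier and later steps of the cycle were not calculated.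

Now the geometry, atom by atom. How far has the new bond come at the transition state? C5-C3 runs from 2.63 Å before the step to 2.02 Å in the transition state and to 1.51 Å after the step. The guess of 2.00 Å for C5-C3 in the transition structure lay 0.02 Å too short. What about the alkene itself? C1-C3 goes from 1.36 Å before the step to 1.43 Å at the saddle and to 1.53 Å after the step. How much has the ring let go of the metal? Before the step Pd4-C5 is 2.05 Å, at the transition state 2.14 Å. The guess for Pd4-C5 at the saddle point, 2.13 Å, came out 0.01 Å too short. And the old side-on hold at C3? Pd4-C3 is 2.37 Å before the step, 2.30 Å at the saddle and 2.74 Å after the step. Pd4-C1 is 2.13 Å at the saddle point and 2.09 Å after the step. What do the phosphorus atoms do meanwhile? Pd4-P6 measures 2.31 Å at the saddle, against 2.38 Å before the step and 2.24 Å after the step. Pd4-P2 moves from 2.28 Å before the step to 2.32 Å at the saddle and to 2.37 Å after the step. At the transition state the angle P6-Pd4-P2 comes to 93°; it is 94° before the step and 96° after the step. In the end drawing, C3 is a methylene joining C5 to C1, the nitrile stays on C1, and C1 is now a stereocentre. Where does the ring finish? The ring that moved stays on Pd4 at the end, side-on through C5 and its neighbour.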